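`CC(C)(C)O[C@H:8]1[CH:7]=[CH:3][CH2:4]1>>CC(C)(C)O/[CH:8]=[CH:7]/[CH:3]=[CH2:4]`

`Clc1ccc([C@H:8]2[CH:7]=[CH:3][CH2:4]2)cc1>>Clc1ccc(/[CH:8]=[CH:7]/[CH:3]=[CH2:4])cc1`

The two reactions drawn here belong to one class: read from left to right, each is an electrocyclic ring opening of a cyclobutene.

The single change between the two structures is the group on C8: the tert-butoxy member carries a tert-butoxy group there, and the 4-chlorophenyl member carries a 4-chlorophenyl group. The rest of each reactant is the same cyclobutene, whose four-membered ring runs through C8, C7, C3 and C4, with a double bond between C7 and C3, a methylene at C4 and one hydrogen on C8. In the tert-butoxy member, an oxygen links C8 to a tertiary carbon bearing three methyl groups; in the 4-chlorophenyl member, C8 is bonded directly to a benzene ring with chlorine at the para position. In both reactions C8-C4 breaks, and no new bond between atoms forms. C8-C7 rises to a double bond, C3-C4 rises to a double bond, and C7-C3 drops to a single bond. The changed group sits directly on C8, an atom that loses a bond; the other end of the breaking bond, C4, bears hydrogens alone. The products are open-chain dienes with the carbon sequence C8, C7, C3, C4 and a methylene end at C4, each drawn with its group on C8 trans to the rest of the chain across C8-C7.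

Each structure is optimised at B3LYP-D3(BJ)/def2-SVP, and the harmonic frequencies are computed on it at the same level; gaps of 1.0 kcal/mol or less are left uncalled; the level and the medium stay the same throughout: B3LYP-D3(BJ)/def2-SVP, in the gas phase; both members' barriers are counted from the reactant at its lowest located minimum; for the free energies every molecule counts as an ideal gas at 1 atm and 298.15 K.

In electronic energy the calculation gives 23.4 kcal/mol for the tert-butoxy member and 27.3 kcal/mol for the 4-chlorophenyl member; the gap is 3.9 kcal/mol, and the lower barrier is the tert-butoxy member's.

For the tert-butoxy member the barrier in free energy is 21.6 kcal/mol, for the 4-chlorophenyl member it is 25.9 kcal/mol: the two lie 4.3 kcal/mol apart, and the tert-butoxy member has the lower barrier.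

The change from electronic energy to free energy moves the tert-butoxy member's barrier by -1.8 kcal/mol and the 4-chlorophenyl member's by -1.4 kcal/mol; taken as the 4-chlorophenyl member's barrier less the tert-butoxy member's, the gap is +3.9 kcal/mol in electronic energy and +4.3 kcal/mol in free energy, a move of 0.4 kcal/mol.

Across 177 counted pairs of 120 reactions in this class, a gap moves by 0.4 kcal/mol in the median where a barrier moves by 1.7 kcal/mol (sizes alone), and by 0.7 kcal/mol or less in eight pairs of ten; 110 of the pairs have a gap that is called in electronic energy: in free energy the order is kept in 100 of these, turned round in none and too close to call in 10; this pair is among those counted.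

Should a further pair of this class come up, the gap in free energy is usually found within 0.7 kcal/mol of the gap in electronic energy; a barrier by itself moves by 1.7 kcal/mol in the median, at least twice as far as a gap (0.4 kcal/mol); the 0.7 kcal/mol comes from the spread of the gaps' moves and holds nothing of the error of the harmonic treatment.

This pair's own move of the gap, 0.4 kcal/mol, lies within the 0.7 kcal/mol of eight in ten; and the order stands: the lower barrier is the tert-butoxy member's in electronic energy and in free energy.

How often such an estimate holds was counted on some computed cases of the class; for further cases it may hold less often.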